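`CC(C)([N+](=O)[O-])[C:9]#[CH:6].C[S:3][OH:4]>>CC(C)([N+](=O)[O-])/[CH:9]=[CH:6]/[S@@:3](C)=[O:4]`

`CCC(=O)C(C)(C)[C:9]#[CH:6].C[S:3][OH:4]>>CCC(=O)C(C)(C)/[CH:9]=[CH:6]/[S@:3](C)=[O:4]`

Each of the two reactions drawn here, read from left to right, is a syn addition of a sulfenic acid to an alkyne over five centres, giving the vinyl sulfoxide.

A single group separates the two alkynes: the nitro member carries a nitro group, bonded through its nitrogen, at the position where the propanoyl member carries a propanoyl group, bonded through its carbonyl carbon and ending in an ethyl chain. In both alkynes this group stands on a quaternary carbon that also bears two methyl groups and is bonded to C9, the internal carbon of the triple bond C9-C6. C6 is the terminal carbon and keeps its own hydrogen. The changed group thus sits on the atom next to C9, and on neither carbon of the triple bond. The partner in both reactions is the same sulfenic acid, in which S3 bears a methyl group and is bonded to O4, and O4 carries H4. In both reactions C9-H4 forms, C6-S3 forms, O4-H4 breaks, and C9-C6 drops to a double bond. Each product is a vinyl sulfoxide: S3 bears the methyl group and a double bond to O4, and S3 and the quaternary carbon stand trans across the alkene as drawn.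

Which barrier is the lower is said only for gaps over 1.0 kcal/mol; for either member a barrier is the height above the separated molecules; the barriers are given at B3LYP-D3(BJ)/def2-SVP, in the gas phase, all of them; each structure is optimised at B3LYP-D3(BJ)/def2-SVP, and the harmonic frequencies are computed on it at the same level; to get the zero-point-corrected energy, the harmonic vibrations' zero-point energy is added to the electronic energy. The nitro member's barrier stands at 5.4 kcal/mol and the propanoyl member's at 8.6 kcal/mol in electronic energy; between the two lies a gap of 3.2 kcal/mol, the nitro member being the lower. The nitro member comes to a barrier of 4.9 kcal/mol in the zero-point-corrected energy, the propanoyl member to one of 7.4 kcal/mol, a gap of 2.5 kcal/mol with the nitro member as the lower. The change from electronic energy to the zero-point-corrected energy moves the nitro member's barrier by -0.5 kcal/mol and the propanoyl member's by -1.2 kcal/mol; the gap between the two, counted as the propanoyl member's barrier less the nitro member's, changes from +3.2 kcal/mol to +2.5 kcal/mol, by 0.7 kcal/mol. Among 270 counted pairs that 194 reactions of the class form, by size, the median move is 1.3 kcal/mol for a barrier and 0.2 kcal/mol for a gap, and eight gaps of ten move by 0.4 kcal/mol or less; among the 116 pairs with a called gap in electronic energy the order is the same in the zero-point-corrected energy for 110, the other way round for none and too close to call for 6; this pair is among those counted. Turning to a further pair of the class, the gap in electronic energy stands for the gap in the zero-point-corrected energy, give or take 0.4 kcal/mol in eight cases of ten; a single barrier is another matter: its median move, 1.3 kcal/mol, is at least twice the gap's, 0.2 kcal/mol; these numbers leave aside how near the harmonic treatment comes to the truth. Worked on this pair: a move of 0.7 kcal/mol, beyond the allowance of 0.4 kcal/mol; the order of the two holds, with the nitro member the lower in electronic energy as in the zero-point-corrected energy.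

How often such an estimate holds was counted on some computed cases of the class; for further cases it may hold less often.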